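In `O[CH2:9][OH:3].C/[N:1]=[CH:6]/C>>O[CH:9]=[O:3].C[NH:1][CH2:6]C` the bonds to be made are H9-C6 and H3-N1, and the bonds to be broken are C9-H9 and O3-H3. In this step a carbon-hydrogen bond forms, a hydrogen-nitrogen bond forms, a carbon-hydrogen bond breaks, a hydrogen-oxygen bond breaks, a carbon-oxygen single bond becomes a double bond and a carbon-nitrogen double bond becomes a single bond; the steps of its class, steps that start from two molecules, taken from a public data set and computed anew, all share this pattern of bonds between the same elements. The sorting looks at the changing bonds and at which of them share an atom, at nothing beyond in the molecules; the members hold up to 8 non-hydrogen atoms. Methanediol, `O[CH2:9][OH:3]`, has two hydroxyl groups on C9, and C9 also bears two hydrogens, one of which is H9. The oxygen of one hydroxyl group is O3, and its hydrogen is H3. The imine `C/[CH:6]=[N:1]/C` has a methyl group on N1, which is doubly bonded to C6, and C6 bears a methyl group and one hydrogen. The imine is drawn with its two methyl groups on opposite sides of the double bond. H3 and H9 are bonded to neighbouring atoms of the diol, O3 and C9, and their new partners, N1 and C6, are neighbours in the imine. H3 passes from O3 to N1, and H9 passes from C9 to C6. C9-O3 rises to a double bond, and C6-N1 drops to a single bond. At the saddle point the reacting atoms C9, O3, H3, N1, C6 and H9 form a ring of six atoms. The products are formic acid, `[O:3]=[CH:9]O`, in which C9 now bears a single hydrogen, and the secondary amine `C[CH2:6][NH:1]C`, in which N1 bears the former H3 and C6 bears two hydrogens, the former H9 among them. Geometries from B3LYP-D3(BJ)/def2-SVP; on them electronic energies in the gas phase, barriers from the separated molecules. From B3LYP-D3(BJ)/def2-SVP to ωB97M-V/def2-TZVP this step's barrier goes from 14.7 kcal/mol to 25.6 kcal/mol: by +10.9 kcal/mol. Eight of ten of the 31 steps of its class computed alike show a move between +9.0 kcal/mol and +11.2 kcal/mol, with a median of +10.7 kcal/mol: this step lies inside that span. The barrier at ωB97M-V/def2-TZVP of a next step computed alike is estimated by its barrier at B3LYP-D3(BJ)/def2-SVP with the class's median added, give or take 1.7 kcal/mol: of the steps counted, eight of ten or more bear that out. Taken as it is, this step's barrier at B3LYP-D3(BJ)/def2-SVP misses the one at ωB97M-V/def2-TZVP by 10.9 kcal/mol; the sum with the median, 25.4 kcal/mol, is 0.2 kcal/mol off, within the allowance. This step belongs to the 31 steps counted.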